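`FC(F)(F)Oc1c[n:5][c:9]([N:2]=[N+:1]=[N-:4])cn1`

Both reactants carry an azide group on ring carbon C9 of a pyrazine, and ring nitrogen N5 sits directly next to C9. The trifluoromethoxy member is drawn as `FC(F)(F)Oc1c[n:5][c:9]([N:2]=[N+:1]=[N-:4])cn1>>FC(F)(F)Oc1c[n:5]2[n:4][n:1][n:2][c:9]2cn1`, and the hydrogen member starts from `[N-:4]=[N+:1]=[N:2][c:9]1cncc[n:5]1`. N5 attacks the terminal azide nitrogen N4, and N5-N4 is the bond that forms. The ring that closes holds N5, N4, N1, N2 and C9. The two members differ in one group, on the ring carbon para to C9. That carbon is joined to N5 through one further ring carbon, and the group stands on no reacting atom and next to none.

From the structures one would expect the closure to hang on how readily N5 would give up its lone pair to N4. The forecaster judged the trifluoromethoxy group to be electron-withdrawing on balance. Its pull through the ring should leave N5 a poorer nucleophile. Part of the same pull might also reach the azide through C9 and make N4 a slightly better acceptor. The forecaster reasoned that these two effects would oppose each other. The forecaster concluded that the loss at N5 would outweigh the gain at N4. The forecaster expected the hydrogen member to have the lower barrier and guessed a figure for the gap.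

Unless something else is named, an energy here is an electronic energy at ωB97M-V/def2-TZVP on geometries from B3LYP-D3(BJ)/def2-SVP in the gas phase, and a barrier is counted from the reactant at its lowest located minimum. On the order of the two barriers: the blind forecast that the hydrogen member would have the lower barrier holds: the barrier in electronic energy above the reactant at its lowest located minimum at ωB97M-V/def2-TZVP//B3LYP-D3(BJ)/def2-SVP in the gas phase for the trifluoromethoxy member, 22.9 kcal/mol, is higher than that for the hydrogen member, 20.9 kcal/mol. The blind forecast of 1.2 kcal/mol for the gap by which the hydrogen member would lie below the other, both barriers taken in electronic energy above the reactant at its lowest located minimum at ωB97M-V/def2-TZVP//B3LYP-D3(BJ)/def2-SVP in the gas phase, came out 0.8 kcal/mol too small, which counts as a hit. Read from one member to the other, the barrier in electronic energy above the reactant at its lowest located minimum at ωB97M-V/def2-TZVP//B3LYP-D3(BJ)/def2-SVP in the gas phase of the trifluoromethoxy member lies 2.0 kcal/mol above that of the hydrogen member.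

The next place to look is the transition state of each member. For any talk of how far a bond has come, the bond orders are of Wiberg's kind, in the IAO basis, at B3LYP-D3(BJ)/def2-SVP. The question at each saddle point concerns N5-N4, the bond that closes the ring. The optimised structures put N5-N4 at 1.91 Å at the transition state of the trifluoromethoxy member beside N5-N4 at 1.94 Å at the transition state of the hydrogen member. As for where each saddle point stands on the path, the transition state of the trifluoromethoxy member is central, while the transition state of the hydrogen member is early. The path ends at the fused rings `FC(F)(F)Oc1cn2nnnc2cn1` and `c1cn2nnnc2cn1`. For that end point, the reaction energy in electronic energy between the separate, relaxed molecules of the two sides at ωB97M-V/def2-TZVP//B3LYP-D3(BJ)/def2-SVP in the gas phase for the hydrogen member, -3.0 kcal/mol, is lower than that for the trifluoromethoxy member, 0.2 kcal/mol. Last comes the pair of barriers from the method used for the geometries: the barrier in electronic energy above the reactant at its lowest located minimum at B3LYP-D3(BJ)/def2-SVP in the gas phase for the hydrogen member, 21.6 kcal/mol, is lower than that for the trifluoromethoxy member, 23.8 kcal/mol.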